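`CC[C:5](C(=O)OC)=[N+:3]=[N-:8].c1cc([C:6]#[CH:9])ccn1>>CC[C@@:5]1(C(=O)OC)[N:3]=[N:8][C:6](c2ccncc2)=[CH:9]1`

`COC(=O)[C:5](S(C)(=O)=O)=[N+:3]=[N-:8].c1cc([C:6]#[CH:9])ccn1>>COC(=O)[C@@:5]1(S(C)(=O)=O)[N:3]=[N:8][C:6](c2ccncc2)=[CH:9]1`

Read from left to right, both reactions drawn here are of one class: each is a 1,3-dipolar cycloaddition of a diazo compound to an alkyne.

The alkyne partner is the same in both reactions: a pyridine ring whose carbon opposite the ring nitrogen carries a terminal alkyne, with C6 attached to the ring and C9 bearing the hydrogen. Also common to both are the diazo unit, in which C5 is doubly bonded to the central nitrogen N3 and N3 to the terminal nitrogen N8, and the methyl ester group attached to C5. In the ethyl member and in the methylsulfonyl member alike, the diazo compound adds across the alkyne through C5 and N8. Two bonds form: C5-C9 and N8-C6. No atom leaves either molecule. C5-N3 drops to a single bond, and C9-C6 goes from a triple bond to a double bond. The one group that is changed is the second substituent on C5: an ethyl group in the ethyl member, and a methylsulfonyl group, attached through sulfur, in the methylsulfonyl member. It sits directly on a reacting atom, C5, which gains a bond to C9. Each product is a five-membered ring of C5, N3, N8, C6 and C9, with a double bond between the two nitrogens and another between C6 and C9. C5 is now a ring carbon with four single bonds, holding the ester group and the changed group; C6 holds the pyridine ring, and C9 keeps its hydrogen.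

Two barriers that lie 1.0 kcal/mol or less apart count as too close to call; no structure is optimised anew in the solvent model: the geometries are the gas-phase ones; electronic energy and the level B3LYP-D3(BJ)/def2-SVP apply to every barrier here; either member's barrier starts from the separated molecules.

In the gas phase, the ethyl member has a barrier of 12.3 kcal/mol and the methylsulfonyl member one of 15.1 kcal/mol: the two lie 2.8 kcal/mol apart, and the ethyl member has the lower barrier.

For the ethyl member the barrier in a conductor-like polarizable continuum model of toluene is 12.8 kcal/mol, for the methylsulfonyl member it is 16.3 kcal/mol; between the two lies a gap of 3.5 kcal/mol, the ethyl member being the lower.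

The ethyl member's barrier moves by +0.5 kcal/mol from the gas phase to the conductor-like model of toluene, the methylsulfonyl member's by +1.2 kcal/mol; the gap, the methylsulfonyl member's barrier less the ethyl member's, goes from +2.8 kcal/mol to +3.5 kcal/mol: a move of 0.7 kcal/mol.

Across 326 counted pairs of 312 reactions in this class, a single barrier moves by a median of 0.9 kcal/mol, the gap of a pair by a median of 0.3 kcal/mol, signs left aside; eight of ten gaps stay within 0.7 kcal/mol; where the gap is called in the gas phase, in 225 pairs, the order holds in the conductor-like model of toluene in 211, turns in none and is too close to call in 14; this pair is one of those counted.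

As for a further pair of this class, what the gap is in the gas phase serves as the estimate in the conductor-like model of toluene, and eight of ten stay within 0.7 kcal/mol of that; a single barrier is another matter: its median move, 0.9 kcal/mol, is at least twice the gap's, 0.3 kcal/mol; none of these numbers says how accurate the continuum model is.

This pair's gap moves by 0.7 kcal/mol, within the allowance of 0.7 kcal/mol; the ethyl member has the lower barrier in the gas phase and in the conductor-like model of toluene alike: the order holds.

How often such an estimate holds was counted on some computed cases of the class; for further cases it may hold less often.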